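`ON[C:2](C[CH2:3][CH2:4][NH2:7])=[O:5]`

Next to the reacting atoms of the reactant stand a hydroxyamino group, on the carbonyl carbon C2, and a primary amino group, N7, at the other end of an open chain of four carbons: `ON[C:2](C[CH2:3][CH2:4][NH2:7])=[O:5]>>ON[C:2]1([OH:5])C[CH2:3]1.[NH:7]=[CH2:4]`. What changes in this step is this: a carbon-carbon bond forms, a hydrogen-oxygen bond forms, a carbon-carbon bond breaks, a hydrogen-nitrogen bond breaks, a carbon-nitrogen single bond becomes a double bond and a carbon-oxygen double bond becomes a single bond; the class of this step holds steps that start from one molecule, taken from a public data set and computed anew, that share one pattern of such changes with it. The class takes in which changing bonds share an atom and leaves out all else in a structure; in size the members go up to 10 non-hydrogen atoms. In the reactant, C2 bears the carbonyl oxygen O5, the nitrogen of the hydroxyamino group and an unlabelled methylene carbon. That methylene links C2 to C3, a second methylene carbon. C3 is bonded to C4, a third methylene carbon, and C4 bears N7, which carries two hydrogens, one of them H7. C4-C3 breaks, and this splits the chain into two fragments. C3-C2 forms between two carbons that stand one methylene apart in the reactant. N7-H7 breaks and O5-H7 forms. C4-N7 rises to a double bond and C2-O5 drops to a single bond. At the saddle point the reacting atoms form a ring of six atoms. The products are `ON[C:2]1([OH:5])C[CH2:3]1`, a cyclopropane whose new three-membered ring holds C2, C3 and the unlabelled methylene, with C2 now bearing a hydroxyl group and the hydroxyamino group, and `[CH2:4]=[NH:7]`, an imine with C4 as its methylene end and one hydrogen left on N7. One level throughout, B3LYP-D3(BJ)/def2-SVP, geometries and harmonic frequencies included; 298.15 K, an ideal gas at 1 atm; in this class one molecule passes through the saddle point; each barrier is taken from the minimum at the reactant end of the path. A Gibbs free energy of activation adds to the electronic barrier the changes in zero-point energy, thermal enthalpy and, times minus the temperature, entropy. The electronic barrier of this step, 81.3 kcal/mol, becomes 77.6 kcal/mol in free energy: the correction amounts to -3.7 kcal/mol. In the 53 steps counted for this class the median correction is -2.5 kcal/mol, four in five from -3.8 kcal/mol to -1.2 kcal/mol; this step's correction lies inside that range. With 2.5 kcal/mol taken off, the electronic barrier met the barrier in free energy within 1.3 kcal/mol in at least four of five counted steps; the same serves for a further step of the class. Here: 81.3 kcal/mol less 2.5 kcal/mol leaves 78.8 kcal/mol, against 77.6 kcal/mol computed: 1.2 kcal/mol apart, inside the margin.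

How often such an estimate holds was counted on some computed cases of the class; for further cases it may hold less often.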